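How does the step `C[C:5]([CH3:6])=[CH:1]/[C:8](C)=[N:2]/c1ccc(Br)cc1>>C[C:5](=[CH2:6])/[CH:1]=[C:8](/C)[NH:2]c1ccc(Br)cc1` run, and how high is its barrier?

N2 carries the bromophenyl ring and is doubly bonded to C8. C8 bears a methyl group and is joined to C1, which bears one hydrogen and is doubly bonded to C5. C5 carries two methyl groups, and one of them is C6, the carbon that holds H6. Comparing the two sides of the arrow, H6-N2 forms and H6-C6 breaks. In the drawing, C6-C5 rises to a double bond, C5-C1 drops to a single bond, C1-C8 rises to a double bond and C8-N2 drops to a single bond. As drawn, from left to right, this step is a [1,5] sigmatropic shift of hydrogen from a methyl group, cis to the imine carbon and facing the lone pair of nitrogen, to the nitrogen of a 1-azadiene, giving a dienamine.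

The forecaster reasoned that no ionic intermediate would form. One transition state should then carry the whole change, with the hydrogen shared between C6 and N2. The forecaster mistook the methyl carbon, which is in fact allylic, for an unactivated one, and so expected that carbon to push the barrier up. It argued that the nitrogen end and the comfortable cyclic geometry would bring the barrier down somewhat. The forecaster judged that the two ends of the step would lie close in energy, with the product perhaps a little above the reactant. The transition state should then sit midway along the path. The breaking of H6-C6 and the forming of H6-N2 should advance together.

The setting, unless another is named: electronic energy, B3LYP-D3(BJ)/def2-SVP, the gas phase, with a barrier measured from the minimum at the reactant end of the path. Bond orders are Wiberg bond orders in the IAO basis.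

Where on the path does the transition state lie? 42% of the stretch of the path in which the bonds change lies before the transition state. How far have the two bonds moved at that point? The blind forecast that the transition state would be central holds: the two forming and breaking bonds have made 52% of their change in bond order at the transition state, on average: by that measure (under 40% early, over 60% late) it is central; where it lies on the way, in per cent of the stretch, is another measure. H6-C6 and H6-N2 are about equally far along at the transition state.

What of the sequence of H6-C6 and H6-N2? H6-C6 reaches half of its change at 41% of the stretch of the path in which the bonds change. H6-N2 reaches half of its change at 42% of that stretch. The blind forecast that the two bonds would change together along the path is left without a verdict here.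

How high is the barrier? The calculation gives a barrier of 29.1 kcal/mol at ωB97M-V/def2-TZVP//B3LYP-D3(BJ)/def2-SVP in the gas phase, in electronic energy, above the minimum at the reactant end of the path. The path's own level gives a barrier of 24.9 kcal/mol at B3LYP-D3(BJ)/def2-SVP in the gas phase, in electronic energy, above the minimum at the reactant end of the path. The blind forecast of 29.0 kcal/mol for the barrier in electronic energy above the minimum at the reactant end of the path at B3LYP-D3(BJ)/def2-SVP in the gas phase was 4.1 kcal/mol too high.

Now follow H6 between C6 and N2: the point at 51% of the stretch of the path in which the bonds change has an electronic energy at B3LYP-D3(BJ)/def2-SVP in the gas phase of 22.3 kcal/mol above the minimum at the reactant end of the path, with 1.17 Å for H6-N2 (bond order 0.61), 1.53 Å for H6-C6 (0.27). Keep to H6-N2 and H6-C6: the point at 97% of that stretch has an energy of 10.3 kcal/mol, with 1.02 Å for H6-N2 (bond order 0.82), 1.92 Å for H6-C6 (0.06). From the point at 97% of that stretch the energy has 6.5 kcal/mol yet to fall to the minimum at the product end of the path. The step has a reaction energy of 3.8 kcal/mol at B3LYP-D3(BJ)/def2-SVP in the gas phase, in electronic energy, between the minima at the two ends of the path.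

How many stages does the path have? The blind forecast that the path would run in one stage holds: the path runs in one stage.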